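`C[C:6](C)=[CH:9]Br.Clc1ccc([C:7](=[O:1])[O:5][OH:10])cc1`

Two methyl groups sit on C6, and a bromine atom and a hydrogen sit on C9, in the reaction `C[C:6](C)=[CH:9]Br.Clc1ccc([C:7](=[O:1])[O:5][OH:10])cc1>>C[C:6]1(C)[C@H:9](Br)[O:10]1.Clc1ccc([C:7]([OH:1])=[O:5])cc1`. The alkene `CC(C)=CBr` joins these two carbons by its double bond. In the peracid `[O:1]=[C:7]([O:5][OH:10])c1ccc(Cl)cc1`, C7 carries a chlorophenyl group with the chlorine para to C7, a double bond to O1 and a single bond to O5, and O5 is joined to O10, which bears H10. The step drawn here, read from left to right, is an epoxidation of an alkene by a peracid (the Prilezhaev reaction).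

The product side holds two molecules: the epoxide `C[C:6]1(C)[C@H:9](Br)[O:10]1` and the carboxylic acid `Clc1ccc([C:7]([OH:1])=[O:5])cc1`. The epoxide has a three-membered ring made of two carbons and one oxygen. C6-O10 and C9-O10 are new bonds, and H10-O1 is the third new bond. O10-O5 breaks and O10-H10 breaks. O10 passes from O5 to the two alkene carbons, and H10 passes from O10 to O1. C6-C9 drops to a single bond. On the acid side, C7-O1 drops to a single bond and O5-C7 rises to a double bond, which makes O1 the hydroxyl oxygen and O5 the carbonyl oxygen. In the epoxide, C9 bears four different partners, namely bromine, hydrogen, C6 and O10, and is drawn with one defined configuration. C6 bears two alike methyl groups, along with C9 and O10, and is drawn with no configuration.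

Both levels are run on one set of geometries, from B3LYP-D3(BJ)/def2-SVP; each reaction energy is taken between the separate, relaxed molecules of the two sides; all energies are electronic energies in the gas phase. This step's reaction energy is -51.3 kcal/mol at B3LYP-D3(BJ)/def2-SVP and -48.6 kcal/mol at B3LYP-D3(BJ)/def2-TZVP: the reaction energy shifts by +2.7 kcal/mol. In this class, with 503 steps counted, the shift has its median at +2.8 kcal/mol; +2.3 kcal/mol to +3.4 kcal/mol holds eight of ten; this step is among those counted and lies inside that span. On a further step of the class, add 2.8 kcal/mol to its reaction energy at B3LYP-D3(BJ)/def2-SVP to estimate the one at B3LYP-D3(BJ)/def2-TZVP, allowing 0.6 kcal/mol, that span's farthest reach from its median; such a margin covers the move from one level to the other and says nothing of the error left at the second. On this step: -51.3 kcal/mol plus 2.8 kcal/mol gives -48.5 kcal/mol; the calculation at B3LYP-D3(BJ)/def2-TZVP has -48.6 kcal/mol; the difference, 0.1 kcal/mol, is inside the margin.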